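Start with what sits where. The three-nitrogen partner is `CCC[N-:9]/[N+:1](C)=[N:8]/C`: N9 carries the propyl chain and the formal negative charge, N1 in the middle carries a methyl group and the formal positive charge, and N8 at the other end carries the second methyl group and is double-bonded to N1. The other partner is `Cl[C:4]#[CH:7]`, a two-carbon triple bond with chlorine on C4 and a single hydrogen on C7. So the ends of the nitrogen chain are N9 and N8, and the ends of the triple bond are C4 and C7. Each terminal nitrogen has to find a carbon, and there are two ways to pair them.

Path 2 is drawn as `CCC[N-:9]/[N+:1](C)=[N:8]/C.Cl[C:4]#[CH:7]>>CCC[N:9]1[N:1](C)[N:8](C)[C:4](Cl)=[CH:7]1`. Here N8-C4 forms and N9-C7 forms. The chlorine-bearing carbon ends up on the methyl-bearing N8, and the hydrogen-bearing carbon ends up on the propyl-bearing N9. Path 1 is drawn as `CCC[N-:9]/[N+:1](C)=[N:8]/C.Cl[C:4]#[CH:7]>>CCC[N:9]1[N:1](C)[N:8](C)[CH:7]=[C:4]1Cl`. Here the pairing swaps: N8-C7 forms and N9-C4 forms, leaving the chlorine on the carbon attached to the propyl-bearing nitrogen. Either way the product is a five-membered ring made of N9, N1, N8 and both alkyne carbons: `CCC[N:9]1[CH:7]=[C:4](Cl)[N:8](C)[N:1]1C` from path 2 and `CCC[N:9]1[C:4](Cl)=[CH:7][N:8](C)[N:1]1C` from path 1. The rest of the bookkeeping is shared: as drawn, N8-N1 drops to a single bond and C4-C7 goes from triple to double.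

What would one guess from the drawings alone? The forecaster reasoned that N9 would be the nucleophilic end of the nitrogen chain and that chlorine would pull C4 slightly positive. That simple charge picture would pair N9 with C4, the path 1 joining. The forecaster judged that this electronic preference would be weak, since chlorine would be only a mild acceptor and its lone pairs would give density back to C4. It reasoned that path 1 would bring the propyl chain and the chlorine together at the N9-C4 bond and that this would penalize path 1. Path 2 would instead set the chlorine beside the small methyl-bearing N8 and bond the propyl-bearing nitrogen to the bare C7. The forecaster expected that the two barriers would lie close, with path 2 below path 1.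

The level is ωB97M-V/def2-TZVP//B3LYP-D3(BJ)/def2-SVP in the gas phase and the energies are given in electronic energy, unless something else is named; a barrier is counted from the separated molecules. The blind forecast that path 2 would have the lower barrier does not hold: the barrier in electronic energy above the separated molecules at ωB97M-V/def2-TZVP//B3LYP-D3(BJ)/def2-SVP in the gas phase on path 2, 16.7 kcal/mol, and that on path 1, 17.3 kcal/mol, are about the same. Put as a single gap, the barrier in electronic energy above the separated molecules at ωB97M-V/def2-TZVP//B3LYP-D3(BJ)/def2-SVP in the gas phase of path 1 and that of path 2 lie 0.6 kcal/mol apart, which counts as about the same. Path 2 and path 1 lie too close to name a winner.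

What do the two transition states look like? In both, the reacting atoms form a ring of five: N9, N1, N8, C4 and C7. Bond orders are Wiberg bond orders in the IAO basis and charges are IAO charges, at B3LYP-D3(BJ)/def2-SVP. On position along the way, the transition state is early in both paths.

Now the two new bonds on each path. Starting with path 2, N9-C7 and N8-C4 are about equally far along at the transition state of path 2. Path 1 has its own pair to check, and there N8-C7 and N9-C4 are about equally far along at the transition state of path 1. Then the comparison across the two saddle points. The two paths are about the same in the mean share of their change in bond order that the two forming bonds have made, the charge on N8, the charge on N9 and the synchronicity, all at the transition state.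

That leaves the two alkyne carbons, the atoms whose partners swap between the paths. The saddle point of path 2 has C4 with a charge of -0.12 e at the transition state of path 2 and C7 with a charge of -0.25 e. On path 1, C4 meets N9 and C7 meets N8, the reverse of path 2. The optimised structure there has C4 with a charge of -0.13 e at the transition state of path 1 and C7 with a charge of -0.24 e.

Then the other side of each path, the two ring products drawn above. The reaction energy in electronic energy between the separate, relaxed molecules of the two sides at ωB97M-V/def2-TZVP//B3LYP-D3(BJ)/def2-SVP in the gas phase on path 2, -58.7 kcal/mol, is higher than that on path 1, -60.4 kcal/mol.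

One more pair of barrier values belongs in these notes. The barrier in electronic energy above the separated molecules at B3LYP-D3(BJ)/def2-SVP in the gas phase on path 2, 12.4 kcal/mol, and that on path 1, 13.3 kcal/mol, are about the same.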